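`C[C:9](C)=[CH:4]C(F)(F)F.C1CC1[C:10](=[O:6])[O:3][OH:2]>>C[C:9]1(C)[C@@H:4](C(F)(F)F)[O:2]1.C1CC1[C:10]([OH:6])=[O:3]`

`C[C:9](C)=[CH:4]C(F)F.C1CC1[C:10](=[O:6])[O:3][OH:2]>>C[C:9]1(C)[C@@H:4](C(F)F)[O:2]1.C1CC1[C:10]([OH:6])=[O:3]`

Each of the two reactions drawn here, read from left to right, is an epoxidation of an alkene by a peracid (the Prilezhaev reaction).

The single change between the two structures is one atom on the group attached to C4: the trifluoromethyl member has three fluorines on that carbon, and the difluoromethyl member has two fluorines and a hydrogen. That group sits directly on C4, an alkene carbon that takes a new bond to oxygen, which places it on a reacting atom. Everything else is the same in both members. The alkene carbons are C4 and C9; C4 also carries one hydrogen, and C9 carries two methyl groups. The oxidant is a peracid with a cyclopropyl ring on the carbonyl carbon C10. C10 is double-bonded to O6 and single-bonded to O3, and O3 is joined to O2, which bears H2.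

In both reactions O2 leaves the peracid and bridges the alkene: C9-O2 and C4-O2 form, and O2-O3 breaks. O2-H2 also breaks, and H2 ends up on O6, where H2-O6 forms. C9-C4 drops to a single bond. On the acid side, O3-C10 rises to a double bond and C10-O6 drops to a single bond. One product is the epoxide, a three-membered ring of oxygen and two carbons, with the two methyl groups on one ring carbon and the fluorinated group and a hydrogen on the other. The second product is cyclopropanecarboxylic acid, the same in both reactions.

The energies at both levels rest on the geometries optimised at B3LYP-D3(BJ)/def2-SVP; no lower barrier is named where the two lie within 1.0 kcal/mol; every barrier below is an electronic energy in the gas phase; the two barriers have the same kind of zero: the separated molecules.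

At M06-2X/def2-TZVP the barrier is 29.9 kcal/mol for the trifluoromethyl member and 27.5 kcal/mol for the difluoromethyl member; the gap is 2.4 kcal/mol, and the lower barrier is the difluoromethyl member's.

The trifluoromethyl member's barrier stands at 25.4 kcal/mol and the difluoromethyl member's at 23.5 kcal/mol at ωB97M-V/def2-TZVP, a gap of 1.9 kcal/mol with the difluoromethyl member as the lower.

Between M06-2X/def2-TZVP and ωB97M-V/def2-TZVP the two barriers move by -4.5 kcal/mol (the trifluoromethyl member) and -4.0 kcal/mol (the difluoromethyl member): the gap (the difluoromethyl member's barrier less the trifluoromethyl member's) goes from -2.4 kcal/mol to -1.9 kcal/mol and so moves by 0.5 kcal/mol.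

Among 570 counted pairs that 412 reactions of the class form, a gap moves by 0.2 kcal/mol in the median where a barrier moves by 4.1 kcal/mol (sizes alone), and by 0.5 kcal/mol or less in eight pairs of ten; the order that is called at M06-2X/def2-TZVP, in 443 pairs, stands at ωB97M-V/def2-TZVP in 422, is turned round in none and is too close to call in 21; this pair is one of those counted.

If a further pair of this class is in question, the gap at ωB97M-V/def2-TZVP is usually found within 0.5 kcal/mol of the gap at M06-2X/def2-TZVP; the barriers themselves move at least twice as far: 4.1 kcal/mol in the median against 0.2 kcal/mol; none of these numbers says how accurate either level is.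

Here the gap moves by 0.5 kcal/mol, which is within the allowance of 0.5 kcal/mol; the pair's order holds: the difluoromethyl member has the lower barrier at M06-2X/def2-TZVP and at ωB97M-V/def2-TZVP.

How often such an estimate holds was counted on some computed cases of the class; for further cases it may hold less often.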